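A: The forecaster could see the structures, the two bonds that change, the level and the medium, and it could see no number of the calculation.

B: Then start with the step itself.

A: The step as drawn is `[Cl:4][c:1]1c(cnn(c1=O)-c1ccccc1)Sc1sc(NC)nn1.c1c[n-:5]cc1>>c1[n:5](-[c:1]2c(n(-c3ccccc3)ncc2Sc2nnc(NC)s2)=O)ccc1.[Cl-:4]`. In kind, the step is an attack of an anion on an aromatic carbon that bears a halogen. C1 carries Cl4 in a six-membered ring with two adjacent nitrogens and a carbonyl group, and N5 is the anionic nitrogen of the pyrrolide. Between the two sides C1-N5 forms and C1-Cl4 breaks.

B: What did the forecaster make of the ring?

A: The forecaster judged the ring moderately activated by its electron-poor core and its carbonyl group. It reasoned that the sulfur substituent would help to stabilise negative charge next to C1.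

B: And the attacking anion?

A: The forecaster reasoned that a soft, delocalised pyrrolide would be a fairly weak nucleophile. It thought that attack would cost the anion some of its charge delocalisation. The forecaster also expected ion-dipole attraction to hold the partners well together, and it reasoned that this would raise the barrier.

B: What did it picture for the two bonds?

A: The forecaster argued that a weak nucleophile would need a fairly advanced C1-N5 at the transition state. It expected chloride to be a decent leaving group. It also expected a clearly stretched C1-Cl4, since chloride departure would be coupled to attack.

B: Now the calculation. What stands behind its numbers?

A: Both energies and geometries come from OrbMol v2, a neural network potential. Barriers count from the complex of the two partners, in gas-phase electronic energy, unless said otherwise.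

B: How high is the step?

A: The calculation puts it at a barrier of 8.6 kcal/mol. The blind guess of 18.0 kcal/mol for the barrier lies 9.4 kcal/mol over the calculated value. The path began from a single initial conformer.

B: And the energy of the step as a whole?

A: Between reactant and product sides the computation finds a -27.3 kcal/mol reaction energy, between the minima at either end, the products staying together as one complex.

B: Then the geometry and the charge. What do those numbers mean here?

A: The charges and the Wiberg bond orders come from GFN2-xTB.

B: Which way does charge go between the partners?

A: The pyrrolide has given up charge at the transition state, and the substrate has taken up charge at the transition state.

B: What about the forming bond?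

A: The product carries C1-N5 of length 1.41 Å at the path's end. The transition state shows a bond order of 0.32 for C1-N5 at the saddle, with a C1-N5 length of 2.11 Å at the transition state. The forecast of 1.90 Å for C1-N5 is 0.21 Å shorter than the calculated value.

B: And the bond to chlorine?

A: The reactant has C1-Cl4 of length 1.72 Å in the path's first minimum. The transition state shows a bond order of 0.99 for C1-Cl4 in the transition state, with a C1-Cl4 length of 1.73 Å at the saddle. The forecast of 2.10 Å for C1-Cl4 is 0.37 Å longer than the calculated value. The potential was built to copy ωB97M-V/def2-TZVPD. The energy of the saddle point was lowered by three tenths of a kcal/mol, a shift fitted to DFT on like steps.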